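Note to self, two reactions to keep apart: the methyl member, `C/[CH:1]=[CH:8]/[CH:5]=[CH2:2].N#C[C:7]#[C:4]C#N>>C[C@H:1]1[CH:8]=[CH:5][CH2:2][C:7](C#N)=[C:4]1C#N`, and the fluoro member, `F/[CH:1]=[CH:8]/[CH:5]=[CH2:2].N#C[C:7]#[C:4]C#N>>N#C[C:7]1=[C:4](C#N)[C@@H:1](F)[CH:8]=[CH:5][CH2:2]1`. Taken from left to right as drawn, each of the two reactions is a Diels-Alder reaction with an alkyne as the dienophile.

Same in both: the alkyne on the left-hand side, with C7 and C4 as its triple-bonded carbons and a cyano group on each, and the diene chain C2, C5, C8, C1, with C2 as a methylene end. Each left-hand side holds two separate molecules, the diene and the alkyne. Each right-hand side holds one molecule, built on a six-membered ring of C1, C8, C5, C2, C7 and C4. The right-hand side has two bonds that the left-hand side has not: C2-C7 forms and C1-C4 forms. No bond is gone outright. C2-C5 drops to a single bond, and C8-C1 drops to a single bond. C5-C8 rises to a double bond. C7-C4 is triple on the left-hand side and double on the right-hand side.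

The one changed group sits on C1: a methyl group in the methyl member, a fluoro group in the fluoro member. On the left-hand side it stands on the diene end, directly on an atom whose bonds change. On the right-hand side it is on that same atom, now a ring carbon bonded to C4 and C8.

What is compared throughout is the electronic reaction energy in the gas phase; two reaction energies within 1.0 kcal/mol of each other are too close to call; otherwise the more negative one is named as the lower; at neither level is a structure relaxed again: reactants and products stand as optimised at B3LYP-D3(BJ)/def2-SVP; either member's reaction energy is a difference between the separate, relaxed molecules of the two sides: right-hand side less left-hand side.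

The methyl member has a reaction energy of -56.1 kcal/mol at B3LYP/def2-SVP, the fluoro member one of -56.1 kcal/mol: to the tenth the two values agree, too close to call.

At B3LYP-D3(BJ)/def2-SVP, -65.2 kcal/mol is computed as the reaction energy of the methyl member, -63.8 kcal/mol as that of the fluoro member; the two differ by 1.4 kcal/mol, with the methyl member the lower.

The difference, the fluoro member's reaction energy less the methyl member's, is what a formal exchange would cost or give: the fluoro member's reaction forwards together with the methyl member's backwards.

The step from B3LYP/def2-SVP to B3LYP-D3(BJ)/def2-SVP changes the reaction energy of the methyl member by -9.1 kcal/mol and that of the fluoro member by -7.7 kcal/mol; the difference was 0.0 kcal/mol and becomes +1.4 kcal/mol: a change of 1.4 kcal/mol.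

From 89 reactions of this class 67 pairs were formed and counted: signs aside, the median is 8.3 kcal/mol for a reaction energy's shift and 0.2 kcal/mol for a difference's change, and 0.6 kcal/mol bounds the change in eight pairs out of ten; of 51 pairs with a lower member at B3LYP/def2-SVP, that member is still the lower at B3LYP-D3(BJ)/def2-SVP in 49, the other one in none, and the call is too close in 2; the pairs counted for the class include this pair.

If a further pair from the class is to be judged, the difference at B3LYP/def2-SVP is kept as the estimate at B3LYP-D3(BJ)/def2-SVP, with 0.6 kcal/mol either way covering eight cases out of ten; in 49 of the 51 ranked pairs the lower member stays the same; single reaction energies are shifted at least twice as much, 8.3 kcal/mol against 0.2 kcal/mol in the median; agreement between the two settings is counted; the accuracy of either level is a separate matter.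

Carried over unchanged, this pair's difference would be off by 1.4 kcal/mol, outside the 0.6 kcal/mol allowed; the call is too close at B3LYP/def2-SVP; at B3LYP-D3(BJ)/def2-SVP the lower reaction energy belongs to the methyl member.

How often such an estimate holds was counted on some computed cases of the class; for further cases it may hold less often.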